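`C[C:5](=[CH2:7])[C:8](F)=[CH2:4].FC(F)(F)[CH:6]=[O:1]`

Student: What happens to this ring closure when the methyl group on the aldehyde carbon is swapped for a trifluoromethyl group?

Tutor: Begin with the bonds. C4-C6 forms and C7-O1 forms, and with them a ring of six atoms closes. In the diene, C4-C8 drops to a single bond and C5-C7 drops to a single bond, while C8-C5 rises to a double bond. In the aldehyde, C6-O1 drops to a single bond. The diene is `C[C:5](=[CH2:7])[C:8](F)=[CH2:4]` in both reactions. Its partner is `FC(F)(F)[CH:6]=[O:1]` in the trifluoromethyl member and `C[CH:6]=[O:1]` in the methyl member. The group that varies stands on C6, an atom that takes up one of the new bonds, and O1, which takes up the other, is its direct neighbour. Both transition states are exo, with the reacting atoms in a ring of six.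

That leaves three things open. How high is each barrier? Does the bond at C6 look different at the saddle point, or the one at O1? Where does each reaction end?

A word on conventions before any energy: barriers are counted from the separated molecules; unless something else is named they are given in electronic energy, in the gas phase, at ωB97M-V/def2-TZVP//B3LYP-D3(BJ)/def2-SVP. For the barriers, the calculation finds that going from the methyl member to the trifluoromethyl member lowers the barrier in electronic energy above the separated molecules at ωB97M-V/def2-TZVP//B3LYP-D3(BJ)/def2-SVP in the gas phase by 10.4 kcal/mol, from 27.4 kcal/mol to 17.0 kcal/mol.

Now the transition states. When I speak of how far a bond has come, by bond order is meant the Wiberg bond order in the IAO basis, at B3LYP-D3(BJ)/def2-SVP. The changed group stands on C6. The bond to ask about at once is C4-C6. Here the two members are about the same in the C4-C6 distance and the mean share of their change in bond order that the two forming bonds have made, all at the transition state. Next comes the bond at the neighbouring oxygen: C7-O1 at the transition state of the methyl member, 2.04 Å, is shorter than that bond at the transition state of the trifluoromethyl member, 2.13 Å. Which of the two new bonds has come further in the trifluoromethyl case? In the optimised structure, at the transition state of the trifluoromethyl member, C4-C6 is further along than C7-O1. How evenly do all six bonds change? On that measure, the synchronicity at the transition state of the methyl member, 0.85, is larger than that at the transition state of the trifluoromethyl member, 0.78.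

Then the end of the step, at `CC1=C(F)C[C@H](C(F)(F)F)OC1` and `CC1=C(F)C[C@H](C)OC1`. Computed for the two products, the reaction energy in electronic energy between the separate, relaxed molecules of the two sides at ωB97M-V/def2-TZVP//B3LYP-D3(BJ)/def2-SVP in the gas phase for the trifluoromethyl member, -36.0 kcal/mol, is lower than that for the methyl member, -27.7 kcal/mol.

You may also ask what the level used for the geometries says by itself about the two climbs. There, the barrier in electronic energy above the separated molecules at B3LYP-D3(BJ)/def2-SVP in the gas phase for the trifluoromethyl member, 10.7 kcal/mol, is lower than that for the methyl member, 21.7 kcal/mol.

And the length of C7-O1 at the transition state, set beside the barrier?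

In this pair the lower barrier in electronic energy above the separated molecules at ωB97M-V/def2-TZVP//B3LYP-D3(BJ)/def2-SVP in the gas phase goes with the longer C7-O1 distance at the transition state.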